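In `COC(=O)[C:3]#[N+:4][S-:9].COC(=O)[C:2](C1CC1)=[O:7]>>COC(=O)[C:3]1=[N:4][S:9][O:7][C@@:2]1(C(=O)OC)C1CC1`, C3 of one partner carries a methyl ester group and is triply bonded to N4, which in turn holds S9; the formal charges stand as plus on N4 and minus on S9. In the other partner, the carbonyl carbon C2 carries a methyl ester group and a cyclopropyl group, and O7 is its carbonyl oxygen. Two bonds form, C3-C2 and S9-O7. C2-O7 drops to a single bond, and C3-N4, drawn triple on the left, stands double on the right. The product as drawn holds a five-membered ring of C3, N4, S9, O7 and C2.

The step drawn here, read from left to right, is a 1,3-dipolar cycloaddition of a nitrile sulfide to a carbonyl group. This way round is one of two ways in which these two partners could add; calculation alone does not settle which way such partners take in an experiment.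

The saddle point and the minima on both sides were optimised at B3LYP-D3(BJ)/def2-SVP, and every other level discussed here is a single point on those structures. How high is the saddle point at the level of the geometry, and what does each of the other levels give for it? For the energies of this discussion, unless the sentence names something else, read every energy as electronic energy at B3LYP-D3(BJ)/def2-SVP in the gas phase and every barrier as measured from the separated molecules. The geometry's own level gives a barrier of 10.3 kcal/mol in electronic energy above the separated molecules at B3LYP-D3(BJ)/def2-SVP in the gas phase. The single points begin with a barrier of 11.4 kcal/mol in electronic energy above the separated molecules at B3LYP-D3(BJ)/6-31G(d)//B3LYP-D3(BJ)/def2-SVP in the gas phase. Next in the series stands a barrier of 11.7 kcal/mol in electronic energy above the separated molecules at PBE0-D3(BJ)/def2-TZVP//B3LYP-D3(BJ)/def2-SVP in the gas phase. The calculation then arrives at a barrier of 13.3 kcal/mol in electronic energy above the separated molecules at ωB97X-D/def2-SVP//B3LYP-D3(BJ)/def2-SVP in the gas phase. The series closes with a barrier of 15.9 kcal/mol in electronic energy above the separated molecules at ωB97X-D/6-311+G(d,p)//B3LYP-D3(BJ)/def2-SVP in the gas phase.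

What of the two ends of the step, the separate partners and the ring product? The geometry's own level assigns them a reaction energy that comes to -18.0 kcal/mol in electronic energy between the separate, relaxed molecules of the two sides at B3LYP-D3(BJ)/def2-SVP in the gas phase. The same series of single points opens with a reaction energy that comes to -18.1 kcal/mol in electronic energy between the separate, relaxed molecules of the two sides at B3LYP-D3(BJ)/6-31G(d)//B3LYP-D3(BJ)/def2-SVP in the gas phase. Its next entry is a reaction energy that comes to -26.0 kcal/mol in electronic energy between the separate, relaxed molecules of the two sides at PBE0-D3(BJ)/def2-TZVP//B3LYP-D3(BJ)/def2-SVP in the gas phase. After that comes a reaction energy that comes to -22.9 kcal/mol in electronic energy between the separate, relaxed molecules of the two sides at ωB97X-D/def2-SVP//B3LYP-D3(BJ)/def2-SVP in the gas phase. The final entry is a reaction energy that comes to -19.3 kcal/mol in electronic energy between the separate, relaxed molecules of the two sides at ωB97X-D/6-311+G(d,p)//B3LYP-D3(BJ)/def2-SVP in the gas phase.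

How far does each barrier lie from the one at the level of the geometry? Taking the levels in the same order for this one saddle point, going from B3LYP-D3(BJ)/def2-SVP to B3LYP-D3(BJ)/6-31G(d)//B3LYP-D3(BJ)/def2-SVP, in electronic energy in the gas phase, raises the barrier, counted from the separated molecules, by 1.1 kcal/mol. Next, going from B3LYP-D3(BJ)/def2-SVP to PBE0-D3(BJ)/def2-TZVP//B3LYP-D3(BJ)/def2-SVP, in electronic energy in the gas phase, raises the barrier, counted from the separated molecules, by 1.4 kcal/mol. In the following case, going from B3LYP-D3(BJ)/def2-SVP to ωB97X-D/def2-SVP//B3LYP-D3(BJ)/def2-SVP, in electronic energy in the gas phase, raises the barrier, counted from the separated molecules, by 3.0 kcal/mol. Finally, going from B3LYP-D3(BJ)/def2-SVP to ωB97X-D/6-311+G(d,p)//B3LYP-D3(BJ)/def2-SVP, in electronic energy in the gas phase, raises the barrier, counted from the separated molecules, by 5.6 kcal/mol. Outside that comparison, for steps of this kind the more reliable ωB97M-V/def2-TZVP puts the reaction energy about 9 kcal/mol lower than ωB97X-D/6-311+G(d,p) does, which would make it about -28 kcal/mol for this step.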